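What bonds change in `C1COC([N+:2]([CH-:1][CH:4]=[CH2:5])=[CH2:6])O1>>C1COC([N:2]2[CH:1]=[CH:4][CH2:5][CH2:6]2)O1`, and how high is its barrier?

Start with what sits at the reacting atoms as drawn in the reactant. N2 carries a formal positive charge and has three neighbours: C1, C6 and a carbon of a saturated five-membered ring with two oxygens. That ring carbon lies between both oxygens and carries one hydrogen. C1, next to N2, carries the formal negative charge, one hydrogen and a vinyl group made up of C4 and C5. C4 has one hydrogen, and C5 is a methylene end. C6 is the other methylene end, joined to N2 by a double bond.

The step drawn here, read from left to right, is a 1,5-electrocyclisation of a C-vinyl azomethine ylide.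

Along the chain the atoms run C6, N2, C1, C4, C5, with C1 in the middle and a double bond at each end of the chain. The two methylene ends are the atoms that meet. C6-C5 forms, and it is the one new bond of the step; no bond breaks. N2-C6 drops to a single bond, C4-C5 drops to a single bond, and C1-C4 rises to a double bond. The ring with the two oxygens stands apart from all this: none of its bonds is on the list of changes.

The product, `[CH:4]1=[CH:1][N:2](C2OCCO2)[CH2:6][CH2:5]1`, holds a new five-membered ring made of N2, C1, C4, C5 and C6, and it has no formal charges. N2 is now a neutral ring nitrogen that still bears the ring with the two oxygens.

Electronic energies in the gas phase, barriers from the reactant at its lowest located minimum; both levels on geometries from B3LYP-D3(BJ)/def2-SVP.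

-1.7 kcal/mol: by so much this step's barrier moves from B3LYP-D3(BJ)/def2-SVP, 10.3 kcal/mol, to ωB97M-V/def2-TZVP, 8.6 kcal/mol.

Among the 93 steps of its class computed alike the median move is -1.6 kcal/mol; between -1.9 kcal/mol and -0.6 kcal/mol lie eight of ten: this step lies inside that span.

The barrier at B3LYP-D3(BJ)/def2-SVP with the class's median added came within 1.0 kcal/mol of the barrier at ωB97M-V/def2-TZVP in eight of ten or more of these steps: allow for as much on a next step of the class.

For this step the sum is 8.7 kcal/mol and the barrier at ωB97M-V/def2-TZVP 8.6 kcal/mol: 0.1 kcal/mol apart, within the allowance; with nothing added the two barriers lie 1.7 kcal/mol apart; this step is itself among the 93 steps counted.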